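`O=[C:1]([N:6]=[N+:5]=[N-:4])[c:2]1ccc(C(F)(F)F)cc1`

Substrate is an acyl azide with an aryl group on the carbonyl. C1 is the carbonyl carbon and carries three things as drawn: the oxygen, the ring carbon C2 and the azide nitrogen N6. N6 is bonded on to N5, which bears the formal plus charge, and N5 to the terminal N4, which bears the formal minus charge. The benzene ring has six carbons, and a trifluoromethyl group stands para to the carbon that carries the acyl azide. The reaction as drawn: `O=[C:1]([N:6]=[N+:5]=[N-:4])[c:2]1ccc(C(F)(F)F)cc1>>[N:4]#[N:5].O=[C:1]=[N:6][c:2]1ccc(C(F)(F)F)cc1`. The step drawn here, read from left to right, is a Curtius rearrangement.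

One molecule goes in, two come out. Counting the drawn changes for my own later use: one bond forms, two bonds break, and two more change order. The trifluoromethyl group and the rest of the ring stay as drawn, and the carbon-oxygen double bond stays a double bond too. On the azide side, N6-N5 breaks, so the N5 and N4 pair separates from the rest of the molecule. N5-N4 rises to a triple bond, and that pair leaves as neutral dinitrogen, with both formal charges of the azide gone. On the carbon side, C2-C1 breaks, so the aryl group parts from the carbonyl carbon. C2-N6 forms, so the same aryl group now sits on nitrogen. C1-N6 rises to a double bond, and the organic product is an aryl isocyanate: C1 now bears two double bonds, one to oxygen and one to N6.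

Geometries from B3LYP-D3(BJ)/def2-SVP; on them electronic energies in the gas phase, barriers from the reactant at its lowest located minimum. At B3LYP-D3(BJ)/def2-SVP this step's barrier is 41.1 kcal/mol, at ωB97M-V/def2-TZVP 31.8 kcal/mol: a move by -9.3 kcal/mol. Of its class 203 steps are computed alike: for them that move has a median of -8.0 kcal/mol, and eight of ten lie between -9.1 kcal/mol and -7.2 kcal/mol: this step lies under the lower end of that span. Add the class's median to a barrier at B3LYP-D3(BJ)/def2-SVP: in eight of ten or more of these steps the sum lay within 1.1 kcal/mol of the barrier at ωB97M-V/def2-TZVP; on a next step of the class allow for as much. For this step the sum is 33.1 kcal/mol and the barrier at ωB97M-V/def2-TZVP 31.8 kcal/mol: 1.3 kcal/mol apart, outside the allowance.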